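A: The forecaster could see the structures and which bonds change; it could see no number from the calculation.

B: Show me what it had.

A: The reaction is `c1c(cc(C(F)(F)F)cc1-c1c[c:5]([CH:6]CC(C)C)cc(-c2ccc(cc2)C(F)(F)F)c1)C(F)(F)F.COC([CH:3]=[CH2:4])=O>>C(F)(c1cc(cc(-c2cc(c[c:5]([C@@H:6](CC(C)C)[CH2:4][CH:3]C(OC)=O)c2)-c2ccc(C(F)(F)F)cc2)c1)C(F)(F)F)(F)F`. The step is an addition of a carbon radical to an alkene that bears an acceptor group.

B: Where are the reacting atoms?

A: C6 carries the radical and is bonded to ring carbon C5 and to an isobutyl group. C4 is the terminal methylene of the acrylate, and C3 bears the ester group. C6-C4 forms and C4-C3 becomes single. The product carries its radical at C3.

B: What did the forecaster make of the radical?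

A: The forecaster reasoned that the aryl ring would spread the radical and make it a modest attacker. It expected a barrier above that of a simple alkyl radical. It also thought the two electron-poor aryl groups on that ring would slightly weaken the radical's nucleophilic character. That should reduce the polar help from the alkene.

B: Did the size of the substrate enter?

A: The forecaster pictured the large ring system binding the acrylate. It reasoned that part of this binding would be lost at the transition state, which would add to the climb. It assumed a small positive free energy correction as well.

B: And the new bond?

A: The forecaster argued that a stabilised radical should add less exothermically than alkyl radicals. It expected a slightly later transition state than theirs, and it reasoned that this would fix the length of C6-C4.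

B: Now the calculation. What stands behind its numbers?

A: The source of the energies and coordinates is a neural network potential, OrbMol v2. Throughout, gas-phase free energy (298 K, 1 atm, low modes treated after Grimme) is meant, measured from the two partners' complex.

B: How high is the climb?

A: The step has a barrier of 12.0 kcal/mol. The blind forecast of 13.5 kcal/mol for the barrier turned out 1.5 kcal/mol too high. One conformer and arrangement of the partners was followed, and a lower one may exist.

B: And the balance between the two sides?

A: The calculation assigns the step a reaction energy of -8.6 kcal/mol, from one end of the path to the other.

B: What do the two bonds next to the new one look like?

A: The alkene carbons have C4-C3 measuring 1.32 Å at the reactant end of the path, C4-C3 measuring 1.36 Å in the transition structure and C4-C3 measuring 1.48 Å in the path's last minimum. The bond between the radical carbon and the ring shows C6-C5 measuring 1.41 Å at the path's reactant end, C6-C5 measuring 1.44 Å at the transition state and C6-C5 measuring 1.51 Å at the end of the path.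

B: And the new bond itself?

A: The optimised product has a C6-C4 distance of 1.56 Å in the path's last minimum, and the saddle point shows C6-C4 of length 2.18 Å in the transition structure. The forecast of 2.29 Å for C6-C4 ended up 0.11 Å too long. The potential was fitted to ωB97M-V with def2-TZVPD.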